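In `C[C:3]#[N+:7][N-:1][C:5](C1OCCO1)=[O:4]>>C[c:3]1[n:7][n:1][c:5](C2OCCO2)[o:4]1`, a methyl group sits on C3, and a dioxolane ring, bound through the carbon between its two oxygen atoms, sits on C5. The reactant is a single molecule, neutral overall, whose reacting atoms run in a row from C3 to O4. C3 is triple-bonded to N7, which carries the formal positive charge. N7 is joined to N1, which carries the formal negative charge. N1 is bonded to the carbonyl carbon C5, and the carbonyl oxygen O4 is double-bonded to C5. The two ends of this row, C3 and O4, are the atoms that meet. The new bond C3-O4 forms, and no bond breaks as drawn. In the same step, C5-O4 drops to a single bond, N1-C5 rises to a double bond, and C3-N7 goes from a triple to a double bond. The product holds a new ring of five atoms, two of them neighbouring nitrogen atoms and one of them oxygen. O4 now stands between C3 and C5, and N1 and N7 carry no formal charge.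

For this reaction's class there is a card (the numbers of one class's reactions, counted together), made from 30 reactions that we computed ourselves; as drawn, each is a ring closure of an N-acyl nitrile imine to a 1,3,4-oxadiazole; all of them start from a nitrile imine whose nitrile carbon bears a carbon group and whose end nitrogen bears an acyl group, an alkoxycarbonyl group or a carbonyl group with a group bound through sulfur. Energies are electronic energies at ωB97M-V/def2-TZVP//B3LYP-D3(BJ)/def2-SVP in the gas phase; a barrier counts from the minimum at the reactant end of the path. The barriers on the card centre on a median of 4.9 kcal/mol and, for eight of ten, stay between 4.3 kcal/mol and 5.7 kcal/mol. Estimating each member by the median of all the others gives a mean absolute error of 0.6 kcal/mol, and 93% of the members come out within two kcal/mol. Left out in its turn, this reaction is given 4.9 kcal/mol. The barrier that the calculation finds for this reaction is 4.6 kcal/mol. This barrier lies inside the span in which eight of ten of the card's barriers lie. The estimate missed by 0.3 kcal/mol, too high; that is smaller than the card's mean error of 0.6 kcal/mol. At the saddle point, C3-O4 measures 2.26 Å to 2.33 Å in eight of ten of the card's reactions, 2.32 Å by the card's estimate and 2.33 Å in the calculation.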